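`C[N:1]([N:2](N)[CH:10](C)N)[CH3:9]`
`C[N:1]([N:2](N)[CH:10](C)[NH2:4])[CH3:9]`

Student: This hydrazine-like molecule can give off methane in two ways; which bonds change in each, and how high are the two barriers?

Begin with the bonds. On path 1 the bond C9-H10 forms, while C10-H10 breaks and C9-N1 breaks. On path 2 the bond C9-H4 forms, while N4-H4 breaks, C10-N2 breaks and C9-N1 breaks. Both paths start from the same molecule, `CC(N)N(N)N(C)C`. With the labels of path 1 it reads `C[N:1]([N:2](N)[CH:10](C)N)[CH3:9]`, and with those of path 2 it reads `C[N:1]([N:2](N)[CH:10](C)[NH2:4])[CH3:9]`.

Look at what the two have in common. The methyl carbon C9 sits on N1, and in both paths it leaves N1 and takes up a hydrogen to become methane. The fork lies in where that hydrogen comes from. Path 1 takes H10 from the carbon C10 and keeps the rest of the skeleton in one molecule, `C[N-:1][N+:2](=[NH2+])[C-:10](C)N`, drawn with formal charges on N1, N2, C10 and the terminal nitrogen. Path 2 takes H4 from the amino nitrogen N4 and also splits the skeleton between C10 and N2, which gives `[H]/N=C/C` and `C/N=N/N` beside methane. In path 2 the reacting atoms form a ring of six atoms at the transition state.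

Three questions are open. How far has the methyl group left N1 when the hydrogen starts to move? How far has the hydrogen itself travelled? How high is each barrier?

Take path 1. The optimised saddle point has 1.54 Å for C9-H10 and 1.27 Å for C10-H10 and 2.36 Å for C9-N1 at the transition state of path 1. For the two bonds to H10, C9-H10 at the transition state of path 1, 1.54 Å, is longer than C10-H10, 1.27 Å. A word on the measure of progress: bond orders are Wiberg bond orders in the IAO basis, at B3LYP-D3(BJ)/def2-SVP. By that measure, C9-N1 has made 62% of its change in bond order at the transition state of path 1, and C10-H10 has made 38% of its change in bond order. For the new bond to hydrogen, C9-H10 has made 37% of its change in bond order. On the sequence of the two breaking bonds, C9-N1 is further along than C10-H10 at the transition state of path 1.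

Now path 2. Its saddle point shows 1.67 Å for C9-H4 and 1.11 Å for N4-H4 and 2.05 Å for C10-N2 and 2.27 Å for C9-N1 at the transition state of path 2. For the two bonds between heavy atoms, C9-N1 has made 66% of its change in bond order, and C10-N2 has made 57% of its change in bond order. What about the hydrogen H4? Here N4-H4 has made 26% of its change in bond order, and C9-H4 has made 22% of its change in bond order. Comparing the hand-over with itself, N4-H4 and C9-H4 are about equally far along at the transition state of path 2. Against the departure of the methyl group, C9-N1 is further along than N4-H4 at the transition state of path 2. Against the splitting of the skeleton, at the transition state of path 2, C10-N2 is further along than N4-H4. As to where the saddle points lie along the way, the transition state is central in both paths.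

Now the energies, and the convention for them: barriers are counted from the minimum at the reactant end of the path; unless something else is named they are given in electronic energy, in the gas phase, at ωB97M-V/def2-TZVP//B3LYP-D3(BJ)/def2-SVP. In the calculation, going from path 1 to path 2 raises the barrier in electronic energy above the minimum at the reactant end of the path at ωB97M-V/def2-TZVP//B3LYP-D3(BJ)/def2-SVP in the gas phase by 6.4 kcal/mol, from 78.1 kcal/mol to 84.5 kcal/mol. On the verdict, path 1 is favoured over path 2, of the paths computed.

And the product sides? For those, the reaction energy in electronic energy between the minima at the two ends of the path at ωB97M-V/def2-TZVP//B3LYP-D3(BJ)/def2-SVP in the gas phase on path 2, 5.1 kcal/mol, is lower than that on path 1, 25.0 kcal/mol.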